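`CC(C)[C:4]#[N+:6][O-:3].C[C:8]#[C:9]Br>>CC(C)[c:4]1[n:6][o:3][c:9](Br)[c:8]1C`

`CC(C)[C:4]#[N+:6][O-:3].CS[C:9]#[C:8]C>>CS[c:9]1[o:3][n:6][c:4](C(C)C)[c:8]1C`

The two reactions drawn here belong to one class: read from left to right, each is a 1,3-dipolar cycloaddition of a nitrile oxide to an alkyne.

The bromo member and the methylthio member start from the same nitrile oxide: an isopropyl group on C4, a triple bond from C4 to the positively charged N6, and a negatively charged O3 on N6. Each alkyne has a methyl group on C8 and a triple bond between C8 and C9. In each reaction, the two ends of the nitrile oxide add across that triple bond. C4-C8 forms at one end and O3-C9 forms at the other, closing a ring in the same step. No bond is drawn as breaking: C4-N6, N6-O3 and C8-C9 all stay in place as bonds of the new ring. The one change is on C9. In the bromo member, C9 carries a bromine atom; in the methylthio member, it carries a sulfur atom with a methyl group on it. That group sits directly on an atom that gains a bond, O3-C9. Each product is an isoxazole, a five-membered ring with oxygen and nitrogen side by side. On the ring stand the isopropyl group, the methyl group and, next to the ring oxygen, the bromine atom or the methylthio group.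

No lower barrier is named where the two lie within 1.0 kcal/mol; one set of geometries, from the gas phase, serves both media; the barriers are given in electronic energy, all of them at B3LYP-D3(BJ)/def2-SVP; either member's barrier starts from the separated molecules.

In the gas phase the calculation gives 13.9 kcal/mol for the bromo member and 11.6 kcal/mol for the methylthio member: the two lie 2.3 kcal/mol apart, and the methylthio member has the lower barrier.

In a conductor-like polarizable continuum model of acetonitrile one finds a barrier of 15.0 kcal/mol for the bromo member and of 13.9 kcal/mol for the methylthio member: the two lie 1.1 kcal/mol apart, and the methylthio member has the lower barrier.

The change from the gas phase to the conductor-like model of acetonitrile moves the bromo member's barrier by +1.1 kcal/mol and the methylthio member's by +2.3 kcal/mol; the gap between the two, counted as the methylthio member's barrier less the bromo member's, changes from -2.3 kcal/mol to -1.1 kcal/mol, by 1.2 kcal/mol.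

With 244 pairs of 171 reactions of this class counted, a single barrier moves by a median of 2.0 kcal/mol, the gap of a pair by a median of 0.4 kcal/mol, signs left aside; eight of ten gaps stay within 0.9 kcal/mol; taken over the 130 pairs whose gap is called in the gas phase: the same order in the conductor-like model of acetonitrile in 107, the other order in none, too close to call in 23; this pair is one of those counted.

When a further pair of the class is taken up, the gap in the conductor-like model of acetonitrile is usually found within 0.9 kcal/mol of the gap in the gas phase; a barrier by itself moves by 2.0 kcal/mol in the median, at least twice as far as a gap (0.4 kcal/mol); these numbers are on the change of medium alone, not on how true the continuum model is.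

This pair's gap moves by 1.2 kcal/mol, beyond the allowance of 0.9 kcal/mol; the methylthio member has the lower barrier in the gas phase and in the conductor-like model of acetonitrile alike: the order holds.

How often such an estimate holds was counted on some computed cases of the class; for further cases it may hold less often.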